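The question is which bonds change when two ketenes join in this step, and what barrier the calculation gives for it.

The reaction as drawn is `CCC=[C:5]=[O:9].O=[C:8]=[CH:1]Br>>CC/C=[C:5]1\[O:9][C:8](=O)[C@H:1]1Br`. In `CCC=[C:5]=[O:9]` the central ketene carbon is C5. It carries the oxygen O9 on one side and, on the other, a double bond to a carbon that bears an ethyl group and a hydrogen. In `O=[C:8]=[CH:1]Br` the central ketene carbon is C8, which carries its own oxygen, and the outer carbon C1 next to it bears a bromine and a hydrogen. Each ketene brings two cumulated double bonds, and the reaction uses one of them from each: the one between C1 and C8 in the bromine-bearing ketene, and the one between C5 and O9 in the ethyl-bearing ketene.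

The product `CC/C=[C:5]1\[O:9][C:8](=O)[C@H:1]1Br` is drawn with a four-membered ring, a lactone. Walking round that ring gives C1, C5, O9 and C8. Reading the atoms one by one, C1 keeps its bromine and its hydrogen, and C5 keeps its double bond to the ethyl-bearing carbon, now drawn outside the ring. C8 keeps its own oxygen as a carbonyl group, and O9 is the ring oxygen between C5 and C8. The central carbon of the ethyl-bearing ketene is therefore joined to the outer carbon of the other ketene, and the oxygen of the ethyl-bearing ketene is joined to the other central carbon. Two bonds form: C1-C5 is a new bond, and C8-O9 is a new bond. C1-C8 drops to a single bond, and C5-O9 drops to a single bond.

No structure was relaxed in a solvent: each number there rests on single points at the gas-phase geometries and is set against the gas phase; energies are electronic, at B3LYP-D3(BJ)/def2-SVP, the barrier counted from the complex of the two partners; 0.5 kcal/mol or less counts as about the same. The calculation finds a barrier of 20.5 kcal/mol in the gas phase. The conductor-like model lowers the barrier by 3.5 kcal/mol in acetonitrile and lowers it by 1.8 kcal/mol in toluene. SMD lowers the barrier by 3.4 kcal/mol in acetonitrile and lowers it by 1.7 kcal/mol in toluene. The conductor-like model and SMD lie within 0.5 kcal/mol of each other in the barrier, for each solvent. The charges are IAO charges. The labelled atoms are, as drawn, the bromine-bearing carbon C1, the two central ketene carbons C5 and C8, and the oxygen O9; at them C1-C5 and C8-O9 form, C1-C8 drops to a single bond, and C5-O9 drops to a single bond. The labelled atoms bear about as much charge, whatever its sign, at the transition state as at the reactant end of the path. Take 100 steps computed alike whose labelled atoms bear about as much charge, signs aside, at the transition state: acetonitrile in the conductor-like model lowers the barrier in 51 of them, leaves it about the same in 33 and raises it in 16; this step is among the 51 with the lower barrier; in SMD acetonitrile lowers this step's barrier.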